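What was the forecaster's first thought on seeing `COC(=O)[C:2](/[CH:4]=[CH:9]/c1ccc(OC)cc1)=[N+:5]=[N-:8]>>COC(=O)[C:2]1=[CH:4][C@@H:9](c2ccc(OC)cc2)[N:8]=[N:5]1`? The forecaster thought of six electrons spread over N8, N5, C2, C4 and C9, and it reasoned that the two ends of that chain would only need to swing together. As drawn, from left to right, this step is a 1,5-electrocyclisation of a vinyldiazo compound to a 3H-pyrazole.

What can be read off the drawing alone? C2 carries the ester group, C9 carries the para-methoxyphenyl group, and C4 stands between them. N8 is the terminal nitrogen of the diazo group. C9-N8 forms and closes a five-membered ring, and no bond breaks. C4-C2 rises to a double bond, while C9-C4 and C2-N5 drop to single bonds.

The drawing leaves the rest open. Three things have to be known: how high the barrier is, how long the forming bond is at the transition state, and where on the path that transition state lies.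

What would the two substituents do to the barrier? The forecaster reasoned that the ester group would pull electron density out of the diazo carbon. It thought that this group would also stabilise the reactant as a dipolar species. The same group should accept the negative charge developing on the carbon end of the chain, and the forecaster expected it to lower the barrier somewhat. The aryl group on C9 should stabilise positive character building up there as the terminal nitrogen arrives. It should also stabilise the vinyl conjugation of the reactant, and the forecaster judged that on balance it would make the closure slightly easier.

And the forming bond? The forecaster reasoned that the new bond would need to have advanced only in part when the forming ring began to gain stabilisation. It expected that bond to be stretched at the transition state but with clear overlap. It also expected partial pyramidalisation at C9 and partial shifts of the double bonds, and it concluded that the transition state would lie midway along the path.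

One convention has to stand ahead of any energy: energies are given in electronic energy at ωB97M-V/def2-TZVP//B3LYP-D3(BJ)/def2-SVP in the gas phase, unless something else is named, and a barrier is counted from the minimum at the reactant end of the path. The calculation finds a saddle point with a single imaginary frequency of 334i cm-1. The climb to it comes out as a barrier in electronic energy above the minimum at the reactant end of the path at ωB97M-V/def2-TZVP//B3LYP-D3(BJ)/def2-SVP in the gas phase that comes to 27.5 kcal/mol. The blind forecast of 20.0 kcal/mol for the barrier in electronic energy above the minimum at the reactant end of the path at ωB97M-V/def2-TZVP//B3LYP-D3(BJ)/def2-SVP in the gas phase lies 7.5 kcal/mol under the calculated value.

What of the ring once it has closed? The step comes with a reaction energy in electronic energy between the minima at the two ends of the path at ωB97M-V/def2-TZVP//B3LYP-D3(BJ)/def2-SVP in the gas phase that comes to -2.6 kcal/mol.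

Now the second question. Two lengths frame the new bond: a C9-N8 distance of 1.49 Å at the product end of the path and a C9-N8 distance of 2.16 Å at the transition state. The forecast of 2.15 Å for C9-N8 is 0.01 Å shorter than the calculated value and counts as a hit.

The third question needs a measure of its own: the bond orders are of Wiberg's kind, in the IAO basis and the charges are IAO charges, at B3LYP-D3(BJ)/def2-SVP. What does each bond look like at the saddle point? The new bond shows a C9-N8 bond order of 0.43 at the transition state. The bonds of the old chain show a C4-C2 bond order of 1.47, a C9-C4 bond order of 1.32 and an N5-N8 bond order of 2.12. C9-N8 stands at 41% of its change in bond order. Along the path the bonds change in one stage. As to the place of the saddle point on the path, the blind forecast that the transition state would be central holds: this is a central transition state.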